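`[CH:6]#[N+:2][S-:5].C[C:9](C)=[CH:7]C=O>>C[C:9]1(C)[CH:6]=[N:2][S:5][C@@H:7]1C=O`

`[CH:6]#[N+:2][S-:5].C[C:9](C)=[CH:7]c1ccc(Cl)cc1>>C[C:9]1(C)[CH:6]=[N:2][S:5][C@H:7]1c1ccc(Cl)cc1`

Each of the two reactions drawn here, read from left to right, is a 1,3-dipolar cycloaddition of a nitrile sulfide to an alkene.

The single change between the two structures sits on C7 of the alkene: the formyl member carries a formyl group there, and the 4-chlorophenyl member carries a benzene ring with a chlorine para to the point of attachment. The partner is the same nitrile sulfide in both reactions, a chain of three atoms. C6 bears one hydrogen and is triple-bonded to N2, which has the formal plus charge, and N2 is joined to S5, which has the formal minus charge. In the alkene, C9 bears two methyl groups and is double-bonded to C7, which bears one hydrogen and the varied group.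

In both reactions, two bonds form: C6-C9 and S5-C7. No bond breaks outright. C9-C7 drops to a single bond, and C6-N2 is triple in the reactant and double in the product as drawn. The varied group stands directly on an atom that gains a bond: C7, which bonds to S5.

Each product is a neutral five-membered ring. Its atoms run C9, C6, N2, S5, C7. The two methyl groups remain on C9, and C7 keeps its hydrogen and the varied group.

Each structure is the one optimised at B3LYP-D3(BJ)/def2-SVP, whatever the level of its energy; two barriers that lie 1.0 kcal/mol or less apart count as too close to call; the numbers compared are electronic energies in the gas phase; for either member a barrier is the height above the separated molecules. The barriers at B3LYP-D3(BJ)/def2-SVP are 4.2 kcal/mol for the formyl member and 6.1 kcal/mol for the 4-chlorophenyl member; the gap is 1.9 kcal/mol, and the lower barrier is the formyl member's. The formyl member comes to a barrier of 9.2 kcal/mol at ωB97M-V/def2-TZVP, the 4-chlorophenyl member to one of 12.0 kcal/mol; the formyl member's is the lower by 2.8 kcal/mol. The barriers move by +5.0 kcal/mol for the formyl member and by +5.9 kcal/mol for the 4-chlorophenyl member between B3LYP-D3(BJ)/def2-SVP and ωB97M-V/def2-TZVP: the gap (the 4-chlorophenyl member's barrier less the formyl member's) goes from +1.9 kcal/mol to +2.8 kcal/mol and so moves by 0.9 kcal/mol. Taking the counted pairs of the class together, 522 pairs of 364 reactions, a barrier's move has a median size of 5.1 kcal/mol, a gap's move one of 0.4 kcal/mol, and eight of ten gaps move by no more than 0.8 kcal/mol; 284 of the pairs have a gap that is called at B3LYP-D3(BJ)/def2-SVP: at ωB97M-V/def2-TZVP the order is kept in 243 of these, turned round in none and too close to call in 41; this pair is among those counted. Turning to a further pair of the class, the gap at ωB97M-V/def2-TZVP is estimated as the gap at B3LYP-D3(BJ)/def2-SVP, plus or minus 0.8 kcal/mol in eight cases of ten; a single barrier is another matter: its median move, 5.1 kcal/mol, is at least twice the gap's, 0.4 kcal/mol; these numbers leave aside how near either level comes to the truth. The gap of this pair moves by 0.9 kcal/mol, which lies beyond the 0.8 kcal/mol of eight in ten; the pair's order holds: the formyl member has the lower barrier at B3LYP-D3(BJ)/def2-SVP and at ωB97M-V/def2-TZVP.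

How often such an estimate holds was counted on some computed cases of the class; for further cases it may hold less often.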